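`CC[C:4]#[N+:5][CH2-:1].C1CC1[CH:3]=[CH2:2]`

An ethyl group sits on C4 of `CC[C:4]#[N+:5][CH2-:1]`, and C1 at the other end of the chain is a bare methylene end with the formal negative charge. N5 stands between them and bears the formal positive charge. In `C1CC1[CH:3]=[CH2:2]` the double bond joins C3 and C2. C3 carries a cyclopropyl group and one hydrogen, while C2 is a bare methylene end. Each molecule thus has one substituted carbon, C4 or C3, and one unsubstituted carbon, C1 or C2.

Which bonds can these two molecules make? There are two pairings. In the substituted carbon at substituted carbon path, here the first path, `CC[C:4]#[N+:5][CH2-:1].C1CC1[CH:3]=[CH2:2]>>CC[C:4]1=[N:5][CH2:1][CH2:2][C@H:3]1C1CC1`, C4-C3 forms and C1-C2 forms, giving `CCC1=NCC[C@H]1C1CC1`. In the substituted carbon at unsubstituted carbon path, here the second path, `CC[C:4]#[N+:5][CH2-:1].C1CC1[CH:3]=[CH2:2]>>CC[C:4]1=[N:5][CH2:1][C@@H:3](C2CC2)[CH2:2]1`, C4-C2 forms and C1-C3 forms, giving `CC[C:4]1=[N:5][CH2:1][C@@H:3](C2CC2)[CH2:2]1`. Each product holds a five-membered ring with the nitrogen as one of its members. C3-C2 drops to a single bond and C4-N5 drops from a triple to a double bond on both paths. In the first product C4 and C3 are neighbours in the ring, and in the second C2 stands between them.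

Which of the two should have the smaller barrier? The forecaster reasoned that the first path would bring the ethyl and cyclopropyl groups into contact across a forming bond. The forecaster argued that the second path would keep the two groups apart on opposite sides of the forming ring. It thought that C4 would engage C2 as the more accessible end of the alkene. The forecaster judged that these two considerations would point the same way. The forecaster expected that the substituted carbon at unsubstituted carbon path would have the lower barrier.

The setting, unless another is named: electronic energy, ωB97M-V/def2-TZVP//B3LYP-D3(BJ)/def2-SVP, the gas phase, with a barrier measured from the separated molecules. The blind forecast that the substituted carbon at unsubstituted carbon path would have the lower barrier does not hold: the barrier in electronic energy above the separated molecules at ωB97M-V/def2-TZVP//B3LYP-D3(BJ)/def2-SVP in the gas phase on the substituted carbon at substituted carbon path, 6.7 kcal/mol, and that on the substituted carbon at unsubstituted carbon path, 7.4 kcal/mol, are about the same.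

How far have the new bonds come at each transition state? Bond orders are Wiberg bond orders in the IAO basis and charges are IAO charges, at B3LYP-D3(BJ)/def2-SVP. Take the first path, where the new bonds are C4-C3 and C1-C2: C4-C3 at the transition state of the substituted carbon at substituted carbon path, 2.43 Å, is shorter than C1-C2, 2.49 Å. By progress along the two bonds, C1-C2 and C4-C3 are about equally far along at the transition state of the substituted carbon at substituted carbon path.

The second path puts the same question to C4-C2 and C1-C3. Here C4-C2 at the transition state of the substituted carbon at unsubstituted carbon path, 2.40 Å, is shorter than C1-C3, 2.53 Å. By progress along these two bonds, C4-C2 and C1-C3 are about equally far along at the transition state of the substituted carbon at unsubstituted carbon path.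

Where do these saddle points stand between the separated molecules and the products? The transition state is early in both paths.

What do the reacting carbons carry in charge? On the side of the first molecule, the two paths are about the same in the charge on C4 and the charge on C1, all at the transition state. The alkene carbons come next. The first path shows C3 with a charge of -0.14 e at the transition state of the substituted carbon at substituted carbon path and C2 with a charge of -0.33 e. The second path shows C3 with a charge of -0.16 e at the transition state of the substituted carbon at unsubstituted carbon path and C2 with a charge of -0.31 e.

How far apart do the two barriers lie? The barrier in electronic energy above the separated molecules at ωB97M-V/def2-TZVP//B3LYP-D3(BJ)/def2-SVP in the gas phase of the substituted carbon at unsubstituted carbon path and that of the substituted carbon at substituted carbon path lie 0.7 kcal/mol apart, which counts as about the same. The substituted carbon at substituted carbon path and the substituted carbon at unsubstituted carbon path lie too close to name a winner.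

How do the two reaction energies compare? The reaction energy in electronic energy between the separate, relaxed molecules of the two sides at ωB97M-V/def2-TZVP//B3LYP-D3(BJ)/def2-SVP in the gas phase on the substituted carbon at substituted carbon path, -77.7 kcal/mol, and that on the substituted carbon at unsubstituted carbon path, -77.7 kcal/mol, are about the same.

And the same pair of barriers at the geometry's own level? There, the barrier in electronic energy above the separated molecules at B3LYP-D3(BJ)/def2-SVP in the gas phase on the substituted carbon at substituted carbon path, 4.1 kcal/mol, and that on the substituted carbon at unsubstituted carbon path, 4.7 kcal/mol, are about the same.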